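Start with what sits around the reacting atoms. In the aldehyde `C[CH:6]=O`, C6 is the carbonyl carbon; it carries a methyl group, the doubly bonded oxygen and the hydrogen H6. In the other partner, `NN[N:2]=[CH2:5]`, C5 is an unsubstituted methylene end, doubly bonded to N2, and N2 carries a chain of two further nitrogen atoms that ends in an amino group. The product `C[C:6](=O)[CH2:5][NH:2]NN` is a methyl ketone whose carbonyl carbon C6 is now joined to C5, while N2 holds the former H6.

Reading the two sides against each other gives the list of changes. C6-C5 forms. H6-N2 forms. C6-H6 breaks. C5-N2 drops to a single bond. The aldehyde hydrogen leaves its carbon and ends on nitrogen, and the acyl carbon ends on the methylene carbon. The four reacting atoms C6, C5, N2 and H6 form a ring of four atoms at the transition state.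

Several things are open. Do the carbon-carbon bond and the hydrogen transfer go in one move, or one after the other? Where on the path does the transition state lie? How high is the barrier?

Two conventions are needed to follow the path. For the bonds, charges are IAO charges and bond orders are Wiberg bond orders in the IAO basis. For the energies, the level is B3LYP-D3(BJ)/def2-SVP in the gas phase and the energies are given in electronic energy, unless something else is named; a barrier is counted from the complex of the two partners.

The place to begin is the reactant end of the path, with an eye on the distance between the two carbons and on where H6 stands relative to N2. In the calculation, 2% into the stretch of the path in which the bonds change, the electronic energy at B3LYP-D3(BJ)/def2-SVP in the gas phase stands at 17.9 kcal/mol above the complex of the two partners; C6-C5 is 2.24 Å long (bond order 0.16), H6-N2 is 2.38 Å long (0.00), C6-H6 is 1.11 Å long (0.90).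

Next, look at the same three bonds at a point nearer the product end, and again ask where the hydrogen is held. There, 74% into the stretch of the path in which the bonds change, the electronic energy at B3LYP-D3(BJ)/def2-SVP in the gas phase stands at 51.6 kcal/mol above the complex of the two partners; C6-C5 is 1.55 Å long (bond order 0.91), H6-N2 is 1.80 Å long (0.14), C6-H6 is 1.20 Å long (0.72).

What of the sequence of the two new bonds? According to the computed path, along the path H6-N2 lags behind C6-C5. For the bond to be given up at the aldehyde carbon, along the path C6-C5 changes before C6-H6. And the two bonds of the hydrogen itself? Here along the path C6-H6 and H6-N2 change together.

Where is the top of the profile? On the same scale, the transition state lies at 83% of the stretch of the path in which the bonds change.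

That leaves the height. The path's own level gives a barrier of 55.4 kcal/mol in electronic energy above the complex of the two partners at B3LYP-D3(BJ)/def2-SVP in the gas phase. A single-point energy on the same geometries yields a barrier of 60.0 kcal/mol in electronic energy above the complex of the two partners at ωB97M-V/def2-TZVP//B3LYP-D3(BJ)/def2-SVP in the gas phase.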